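Notes to self on the boat path of this rearrangement. What the forecaster could see: the two structures, `CCC[C:8]([CH2:5][O:9][CH:1]=[CH2:4])=[CH2:6]` going to `CCC[C:8](=[CH2:5])[CH2:6][CH2:4][CH:1]=[O:9]`, the list of bonds that change, and the method to be used. What it could not see: any energy, any length, any bond order of the calculation.

Reading the drawn structures is the easy part. C4-C6 forms and O9-C5 breaks. C1-O9 rises to a double bond, and C5-C8 rises to a double bond as well. C4-C1 drops to a single bond, and C8-C6 drops to a single bond. The reacting atoms C4, C1, O9, C5, C8 and C6 form a ring of six atoms at the transition state, and its shape on this path is boat. The propyl group sits on C8, the middle carbon of the allyl part. On the product side O9 ends up in an aldehyde.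

Now the forecaster's line of thought. The forecaster reasoned that the propyl group on C8 would do next to nothing to the barrier, since that carbon should stay trigonal all the way. It expected the chair form of the parent case to give the reference barrier, and it expected the boat to lie above that because of eclipsing across the ring and a poor alignment of the two allylic fragments. The forecaster pictured a transition state in which the bond to oxygen would already be stretched from its normal length while the new carbon-carbon contact would still be long. It thought that both distances should be somewhat longer in a boat than in a chair. The forecaster judged that the bond orders would be roughly midway in their change, so it expected a central transition state.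

On to the calculation, geometry to begin with. For the breaking bond the starting point is O9-C5 at 1.42 Å at the reactant end of the path. The optimised saddle point has O9-C5 at 1.95 Å at the transition state. For this bond, the forecast of 1.95 Å for O9-C5 is exactly the calculated value and counts as a hit. The other distance to check belongs to the new carbon-carbon bond, and the saddle point shows C4-C6 at 2.39 Å. The forecast of 2.33 Å for C4-C6 is 0.06 Å shorter than the calculated value and counts as a hit. For reference, the finished bond is C4-C6 at 1.54 Å at the product end of the path.

Next question: how far have the bonds come? A convention to keep in mind: by bond order is meant the Wiberg bond order in the IAO basis, by charge the IAO charge, at B3LYP-D3(BJ)/def2-SVP. The two bonds that form and break appear as C4-C6 with a bond order of 0.31 at the transition state and O9-C5 with a bond order of 0.41. Among the four bonds that only change order, the pair around oxygen and the allyl end are C1-O9 with a bond order of 1.41 and C5-C8 with a bond order of 1.37. The other pair are C4-C1 with a bond order of 1.52 and C8-C6 with a bond order of 1.51. In terms of progress, C4-C6 stands at 31% of its change in bond order, and O9-C5 stands at 56% of its change in bond order. Averaged, the two forming and breaking bonds have made 44% of their change in bond order on average. The computed measure of evenness is a synchronicity of 0.71 at the transition state. Concerning the position of the saddle point along the path, the blind forecast that the transition state would be central holds: the transition state is central.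

Charges, for my own bookkeeping: O9 goes from a charge of -0.33 e on O9 at the reactant end of the path to a charge of -0.42 e on O9 at the transition state. C5 carries a charge of -0.04 e on C5 at the reactant end of the path and then a charge of -0.13 e on C5 at the transition state.

Energies come at the end. The convention: energies are given in electronic energy at PBE0-D3(BJ)/def2-TZVP//B3LYP-D3(BJ)/def2-SVP in the gas phase, unless something else is named, and a barrier is counted from the reactant at its lowest located minimum. Across the whole step the calculation finds a reaction energy in electronic energy between the separate, relaxed molecules of the two sides at PBE0-D3(BJ)/def2-TZVP//B3LYP-D3(BJ)/def2-SVP in the gas phase that comes to -17.3 kcal/mol. The climb to the boat saddle point comes out as a barrier of 33.6 kcal/mol in electronic energy above the reactant at its lowest located minimum at PBE0-D3(BJ)/def2-TZVP//B3LYP-D3(BJ)/def2-SVP in the gas phase. On that number, the blind forecast of 34.0 kcal/mol for the barrier in electronic energy above the reactant at its lowest located minimum at PBE0-D3(BJ)/def2-TZVP//B3LYP-D3(BJ)/def2-SVP in the gas phase lies 0.4 kcal/mol over the calculated value and counts as a hit.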